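We start with what the forecaster had on its desk: the structures, the bonds that change, the level, the medium and the questions asked. It could see no energy, no length and no bond order from the calculation, so everything it said had to come from the drawing. Let us put that drawing on the board: `[BH3-:9][NH3+:3].CC[N:5]=[C:1](C)C>>[BH2:9][NH2:3].CC[NH:5][CH:1](C)C`. As drawn, from left to right, this step is a transfer of two hydrogens from an amine borane to an imine. Partner A is `[BH3-:9][NH3+:3]`, which bears N3, H3, H9 and B9, and partner B is `CC[N:5]=[C:1](C)C`, which bears C1 and N5.

What can we read off? H3 stands on N3 and H9 stands on B9. C1 and N5 are the two ends of the imine double bond, C1 carries two methyl groups, and N5 carries an ethyl group. On going across, H3-N3 breaks and H3-N5 forms, B9-H9 breaks and H9-C1 forms, and C1-N5 drops to a single bond.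

Now the reasoning from those structures. The forecaster judged H9 to be hydridic and expected it to go to the electrophilic C1. It judged H3 to be protic and expected it to go to the basic N5. The forecaster reasoned that the two methyl groups on C1 would make hydride delivery costlier and the harder part of the transfer. It expected a barrier above that of an unsubstituted imine. The forecaster expected H9 to run ahead of H3 because hydride transfer would be the harder part. It pictured B9-H9 as substantially broken and H9-C1 as partly formed. The forecaster reasoned that N5 would become strongly basic only once charge had built up through hydride delivery, so it expected H3 to move mostly after that point. It expected H3 to be stretched from N3 and still closer to N3 than to N5. The forecaster concluded that a hydride transfer running ahead of a partly moved proton would make a central transition state.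

Now we open the calculation. How high is the climb? The level is B3LYP-D3(BJ)/def2-TZVP//B3LYP-D3(BJ)/def2-SVP in the gas phase and the energies are given in electronic energy, unless something else is named; a barrier is counted from the complex of the two partners. With the saddle point and the minima on both sides kept as optimised at B3LYP-D3(BJ)/def2-SVP, the barrier in electronic energy above the complex of the two partners in the gas phase comes to 18.3 kcal/mol at B3LYP-D3(BJ)/def2-SVP, 20.2 kcal/mol at M06-2X/6-311+G(d,p), 16.2 kcal/mol at PBE0-D3(BJ)/def2-SVP, 17.4 kcal/mol at PBE0-D3(BJ)/def2-TZVP and 19.9 kcal/mol at B3LYP-D3(BJ)/def2-TZVP. The blind forecast of 22.0 kcal/mol for the barrier in electronic energy above the complex of the two partners at B3LYP-D3(BJ)/def2-TZVP//B3LYP-D3(BJ)/def2-SVP in the gas phase lies 2.1 kcal/mol over the calculated value. We look across to the other end of the path and write down a reaction energy in electronic energy between the minima at the two ends of the path at B3LYP-D3(BJ)/def2-TZVP//B3LYP-D3(BJ)/def2-SVP in the gas phase that comes to -16.7 kcal/mol.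

What does the saddle point look like? The structure carries a single imaginary frequency of 1115i cm-1. In that mode, H3-N3 makes up 49% of the stretching of the four forming and breaking bonds in the imaginary mode, and H3-N5 makes up 38% of the stretching of the four forming and breaking bonds in the imaginary mode. Around H9, H9-C1 makes up 10% of the stretching of the four forming and breaking bonds in the imaginary mode, and B9-H9 makes up 4% of the stretching of the four forming and breaking bonds in the imaginary mode.

Let us follow H3 on its way across. On the side of N3 we begin from H3-N3 at 1.05 Å at the reactant end of the path. We then mark H3-N3 at 1.36 Å at the transition state. The forecast of 1.18 Å for H3-N3 is 0.18 Å shorter than the calculated value. On the receiving side, N5 finishes with H3-N5 at 1.02 Å at the product end of the path. We turn back along the path and mark H3-N5 at 1.23 Å at the transition state. The forecast of 1.48 Å for H3-N5 is 0.25 Å longer than the calculated value.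

The other hydrogen is H9, bound to B9 with B9-H9 at 1.23 Å at the reactant end of the path. Then come B9-H9 at 1.31 Å at the transition state and H9-C1 at 1.72 Å. The new bond to carbon settles at H9-C1 at 1.11 Å at the product end of the path.

What does it cost to bring the two partners into that shape? The electronic distortion energy of partner A at B3LYP-D3(BJ)/def2-SVP in the gas phase, 38.7 kcal/mol, is larger than that of partner B, 6.7 kcal/mol. Against that stands an electronic interaction energy of -41.9 kcal/mol between the two distorted partners at the transition state at B3LYP-D3(BJ)/def2-SVP in the gas phase. On the frontier orbitals, the gap from the HOMO of partner A to the LUMO of partner B at B3LYP-D3(BJ)/def2-SVP, 7.5 eV, is larger than the gap from the HOMO of partner B to the LUMO of partner A at B3LYP-D3(BJ)/def2-SVP, 6.6 eV.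

Lengths alone leave one question open, so we turn to how the bonds have changed. The bond orders are of Wiberg's kind, in the IAO basis and the charges are IAO charges, at B3LYP-D3(BJ)/def2-SVP. Around H3 we write H3-N3 with a bond order of 0.40 at the transition state and H3-N5 with a bond order of 0.50. Around H9 we write B9-H9 with a bond order of 0.72 and H9-C1 with a bond order of 0.21. Between the heavy atoms the board gets C1-N5 with a bond order of 1.49 and B9-N3 with a bond order of 0.93.

We can put those on a common scale. H3-N3 has covered 49% of the way to its product bond order, and H3-N5 has covered 49% of the way to its product bond order. B9-H9 has covered 27% of the way to its product bond order, and H9-C1 has covered 22% of the way to its product bond order. The blind forecast that H9 would run ahead of H3 does not hold: at the transition state H3 is further along. Along the path H3-N3 and H3-N5 change together, and along the path the bonds change in one stage. On average the four forming and breaking bonds stand at 37% of their change in bond order at the transition state. The blind forecast that the transition state would be central does not hold: the saddle point is early.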